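`N[C:7](=O)[OH:9].N=[CH2:2]`

Take the ring of four reacting atoms at the saddle point, C7, C2, H2 and O9, in this reaction: `N[C:7](=O)[OH:9].N=[CH2:2]>>[H]/N=[CH:2]\[C:7](N)=O.[OH2:9]`. The class of this step gathers steps that start from two molecules, drawn from a public data set and recomputed at one level, in each of which, as here, a carbon-carbon bond forms, a hydrogen-oxygen bond forms, a carbon-hydrogen bond breaks and a carbon-oxygen bond breaks. For the class it counts which bonds change and which of them share an atom, nothing else in the molecules; no member has more than 10 non-hydrogen atoms.

What are the two molecules? One is carbamic acid, `N[C:7](=O)[OH:9]`. Its carbon, C7, bears an amino group, a doubly bonded oxygen and the hydroxyl group whose oxygen is O9. The other is methanimine, `[CH2:2]=N`. Its carbon, C2, bears two hydrogens, one of them H2, and a double bond to a nitrogen that carries one hydrogen of its own.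

Which bonds change, then? Look at C2 in the imine: the C2-H2 bond breaks, and the C7-C2 bond forms, giving C2 a carbon partner where you saw a hydrogen. Now look at C7 in the acid: the C7-O9 bond breaks, which parts the hydroxyl group from C7. And what becomes of H2? The O9-H2 bond forms.

What do you have at the end of the step? One product is water, `[OH2:9]`, in which O9 now bears the former H2 beside its own hydrogen. The other is the amide `[H]/N=[CH:2]\[C:7](N)=O`, whose new C7-C2 bond joins the amide carbon C7 to the imine carbon C2, and C2 now bears one hydrogen.

One level throughout, B3LYP-D3(BJ)/def2-SVP, geometries and harmonic frequencies included; 298.15 K, ideal gases at 1 atm each; in this class two molecules meet at the saddle point; each barrier is taken from the separated molecules. To reach a free energy of activation the electronic barrier is corrected for zero-point energy, for thermal enthalpy and, through minus the temperature times its change, for entropy. +8.7 kcal/mol: that is the correction of this step, whose barrier is 75.5 kcal/mol in electronic energy and 84.2 kcal/mol in free energy. +12.2 kcal/mol is the entropy term by itself: where two molecules moved and turned freely, one unit does so at the saddle point, and the rest has become vibration. Counted over 71 of the class's steps, the correction has a median of +8.2 kcal/mol; the middle four fifths reach from +6.4 kcal/mol to +9.4 kcal/mol; the step told here lies inside that range. Adding 8.2 kcal/mol to the electronic barrier of each of these steps gave the one in free energy to within 1.8 kcal/mol in at least four cases in five: the margin to keep. 75.5 kcal/mol plus 8.2 kcal/mol makes 83.7 kcal/mol; computed: 84.2 kcal/mol; the gap, 0.5 kcal/mol, lies inside the margin.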